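The forecaster thought of a thermal cycloaddition of an aryl azide to an alkyne on seeing these two molecules. Partner A is `[N-:5]=[N+:3]=[N:7]c1c(F)c(F)c(F)c(F)c1F`, which bears N3, N5 and N7, and partner B is `[CH:2]#[C:9]C(F)(F)F`, which bears C2 and C9. What can be read off the drawings alone? N7 carries the pentafluorophenyl ring, C9 carries the trifluoromethyl group and C2 carries the hydrogen. N7-C9 and N5-C2 form, and a ring closes through N7, N3, N5, C2 and C9. What has to be known next: how high is the barrier, how long are the forming bonds at the saddle point, and where on the path does that point lie?

The forecaster reasoned that the pentafluorophenyl ring should drain density from the azide. It reasoned that the trifluoromethyl group should make the alkyne a good electrophile at C2. The forecaster thought that two electron-poor partners would give a less than ideal orbital match, but that activated alkynes should still react readily. It judged that bending the azide toward the ring geometry would dominate the barrier, and it concluded that the barrier should lie somewhat below that of a plain phenyl azide with an unactivated alkyne. The forecaster assumed that the terminal atoms N5 and C2 would carry the largest coefficients, so that N5-C2 should be the shorter forming bond, but the premise is mistaken for N5: an azide meets an electrophile with its HOMO, which is larger on the substituted nitrogen, N7. It expected the aryl group on N7 and the trifluoromethyl group on C9 to keep N7-C9 longer. The forecaster pictured both forming bonds as still long against their final lengths and the azide as only partly bent. It concluded that an exothermic cycloaddition of this type should have an early transition state.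

Does anything stand between the two ends of the path? Along the path the bonds change in one stage. Is the structure found a genuine saddle point? The calculation finds a single imaginary frequency of 400i cm-1 there. How is that motion shared out? Of the stretching of the two forming bonds in the imaginary mode, N7-C9 makes up 31%, and of the stretching of the two forming bonds in the imaginary mode, N5-C2 makes up 69%.

How long is the first forming bond at that point? The optimised structure has an N7-C9 distance of 2.21 Å at the transition state. The forecast of 2.38 Å for N7-C9 is 0.17 Å longer than the calculated value. And the second? The same structure has an N5-C2 distance of 2.12 Å. The forecast of 2.18 Å for N5-C2 is 0.06 Å longer than the calculated value and counts as a hit. Where do these bonds end up? The path closes with an N7-C9 distance of 1.36 Å at the product end of the path and an N5-C2 distance of 1.36 Å.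

Lengths leave the bonding itself unmeasured, and for that a scale is needed. Bond orders are Wiberg bond orders in the IAO basis and charges are IAO charges, at B3LYP-D3(BJ)/def2-SVP. What does that scale say of the new bonds? The saddle point has a bond order of 0.25 for N7-C9 at the transition state and a bond order of 0.32 for N5-C2. And of the old ones? The same structure has a bond order of 2.14 for N3-N5 and a bond order of 2.53 for C9-C2. How much of the way is that? N7-C9 has covered 21% of the way to its product bond order, and N5-C2 has covered 24% of the way to its product bond order. On average the two forming bonds stand at 22% of their change in bond order. The blind forecast that the transition state would be early holds: the saddle point is early.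

Now to energies: what follows is electronic energy at PBE0-D3(BJ)/def2-TZVP on geometries from B3LYP-D3(BJ)/def2-SVP in the gas phase wherever nothing else is named, with each barrier counted from the separated molecules. What separates the two sides of the reaction? The calculation arrives at a reaction energy in electronic energy between the separate, relaxed molecules of the two sides at PBE0-D3(BJ)/def2-TZVP//B3LYP-D3(BJ)/def2-SVP in the gas phase that comes to -75.4 kcal/mol. Which orbitals face each other across the narrower gap? The gap from the HOMO of partner A to the LUMO of partner B at B3LYP-D3(BJ)/def2-SVP, 6.6 eV, is smaller than the gap from the HOMO of partner B to the LUMO of partner A at B3LYP-D3(BJ)/def2-SVP, 7.1 eV. What does reaching the saddle point cost each partner, and what does their contact return? The 17.3 kcal/mol of electronic energy to distort partner A, the 8.6 kcal/mol of electronic energy to distort partner B and the electronic interaction energy of -16.1 kcal/mol between them add up to the barrier of 9.8 kcal/mol in electronic energy above the separated molecules at B3LYP-D3(BJ)/def2-SVP in the gas phase. The final question is the height of the climb, and the answer in the calculation is a 13.7 kcal/mol barrier in electronic energy above the separated molecules at PBE0-D3(BJ)/def2-TZVP//B3LYP-D3(BJ)/def2-SVP in the gas phase. The blind forecast of 19.0 kcal/mol for the barrier in electronic energy above the separated molecules at PBE0-D3(BJ)/def2-TZVP//B3LYP-D3(BJ)/def2-SVP in the gas phase lies 5.3 kcal/mol over the calculated value.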